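Begin at the reactant end, with two separate molecules and every bond still as drawn. One partner is `[O-:8][N+:5]#[C:1]Br`, a chain of four atoms: bromine on C1, C1 triple-bonded to N5, and N5 joined to O8. N5 carries a formal positive charge and O8 a formal negative one. The other partner is `[CH2:6]=[C:2](C)SC`. Its double bond joins C2 and C6. C6 is a plain methylene end, while C2 carries a methyl group and a sulfur that bears a second methyl group.

The whole change as drawn is `Br[C:1]#[N+:5][O-:8].CS[C:2](C)=[CH2:6]>>CS[C@@:2]1(C)[C:1](Br)=[N:5][O:8][CH2:6]1`. As drawn, from left to right, this step is a 1,3-dipolar cycloaddition of a nitrile oxide to an alkene.

Now compare the two sides atom by atom. On the right, C1 is bonded to C2 and O8 is bonded to C6, so two bonds form, C1-C2 and O8-C6. Those two close a ring of five atoms: C1, C2, C6, O8 and N5. The bromine stays on C1, and the methyl group and the sulfur stay on C2, which is now a ring carbon with four different neighbours. In the drawing, C2-C6 drops to a single bond and C1-N5 goes from triple to double. The formal charges on N5 and O8 are gone on the right-hand side.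

The two new bonds are the thing to follow along the path, and that takes two yardsticks. Bond orders are Wiberg bond orders in the IAO basis. What follows is electronic energy at B3LYP-D3(BJ)/def2-SVP in the gas phase, with each barrier counted from the complex of the two partners, wherever nothing else is named.

The atoms to look at are C1 and C2 on one side of the coming ring, and O8 and C6 on the other. 2% into the stretch of the path in which the bonds change, the electronic energy at B3LYP-D3(BJ)/def2-SVP in the gas phase stands at 10.4 kcal/mol above the complex of the two partners; C1-C2 is 2.60 Å long (bond order 0.05), O8-C6 is 2.56 Å long (0.05).

Where does the transition state lie? The transition state is reached at 31% of the stretch of the path in which the bonds change. The two forming bonds have made 26% of their change in bond order at the transition state, on average: by that measure (under 40% early, over 60% late) it is early; where it lies on the way, in per cent of the stretch, is another measure.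

How high is that top? The climb comes out as a barrier of 16.2 kcal/mol above the complex of the two partners, in electronic energy at B3LYP-D3(BJ)/def2-SVP in the gas phase. Beside it stands a barrier of 19.5 kcal/mol above the complex of the two partners, in electronic energy at ωB97M-V/def2-TZVP//B3LYP-D3(BJ)/def2-SVP in the gas phase. Along the path the bonds change in one stage.

Past the top, the same two pairs of atoms are worth a second look: C1 with C2, and O8 with C6. 74% into the stretch of the path in which the bonds change, the electronic energy at B3LYP-D3(BJ)/def2-SVP in the gas phase stands at 7.7 kcal/mol below the complex of the two partners; C1-C2 is 1.77 Å long (bond order 0.80), O8-C6 is 1.90 Å long (0.70). The path goes on beyond the point at 74% of that stretch: the energy there is still 34.3 kcal/mol above the minimum at the product end of the path. The calculation gives a reaction energy of -42.0 kcal/mol between the minima at the two ends of the path, in electronic energy at B3LYP-D3(BJ)/def2-SVP in the gas phase. For steps of this kind the more reliable ωB97M-V/def2-TZVP puts the reaction energy about 10 kcal/mol lower than B3LYP-D3(BJ)/def2-SVP does, which would make it about -52 kcal/mol for this step.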